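Start with what sits on the reacting atoms in `C/[N+:1]([CH2-:7])=[CH:3]\C.C[C:8]#[C:5]Br>>C[N:1]1[CH2:7][C:5](Br)=[C:8](C)[C@@H:3]1C`. One partner, `C/[N+:1]([CH2-:7])=[CH:3]\C`, has a methyl group on N1; N1 also carries the methylene carbon C7 and is double-bonded to C3, which bears one hydrogen and a methyl group. The other partner, `C[C:8]#[C:5]Br`, is a bromoalkyne: C5 bears the bromine, C8 bears a methyl group, and the triple bond C8-C5 joins them. The step drawn here, read from left to right, is a 1,3-dipolar cycloaddition of an azomethine ylide to an alkyne.

Formal charges as drawn: plus on N1, minus on C7, on neighbouring atoms, so the ylide is neutral overall. C7 has two hydrogens and its bond to N1. Neither alkyne carbon has a hydrogen; each has one substituent. The ylide's two ends are C3 and C7, the atoms on either side of N1, and these are the atoms that bond to the alkyne. Two bonds form: C3-C8 and C7-C5. The pairing as drawn puts the methyl-bearing C3 on the methyl-bearing C8, and the methylene carbon C7 on the bromine-bearing C5. C3-N1 drops to a single bond, and C8-C5 goes from triple to double as drawn. At the saddle point the reacting atoms form a ring of five atoms: N1, C3, C8, C5, C7.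

New in the product `C[C:8]1=[C:5](Br)[CH2:7][N:1](C)[C@H:3]1C` is a five-membered ring containing N1: C3 now bears a hydrogen, its methyl group, N1 and C8, and is a stereocentre as drawn; C7 bears two hydrogens, N1 and C5; the bromine on C5 and the methyl group on C8 stand on the ring double bond; N1 has no formal charge.

Barriers from the complex of the two partners, in electronic energy, in the gas phase, on geometries optimised at B3LYP-D3(BJ)/def2-SVP. Counted from the separated molecules this step's barrier at M06-2X/def2-TZVP is negative, -0.6 kcal/mol: the two first bind to a complex 3.9 kcal/mol below them, and the saddle point still lies below where they started; so the barriers here count from that complex. From M06-2X/def2-TZVP to ωB97M-V/def2-TZVP this step's barrier goes from 3.3 kcal/mol to 3.1 kcal/mol: by -0.2 kcal/mol. Among the 137 steps of its class computed alike the median move is -0.5 kcal/mol; between -0.9 kcal/mol and -0.2 kcal/mol lie eight of ten: this step lies at the upper edge of that span. Add the class's median to a barrier at M06-2X/def2-TZVP: in eight of ten or more of these steps the sum lay within 0.4 kcal/mol of the barrier at ωB97M-V/def2-TZVP; on a next step of the class allow for as much. For this step the sum is 2.8 kcal/mol and the barrier at ωB97M-V/def2-TZVP 3.1 kcal/mol: 0.3 kcal/mol apart, within the allowance; with nothing added the two barriers lie 0.2 kcal/mol apart; this step is one of the 137 steps counted.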